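`c1ccc([C:1]#[N+:5][CH2-:7])cc1.FC(F)C[C:8]#[CH:2]>>FC(F)C[C:8]1=[CH:2][C:1](c2ccccc2)=[N:5][CH2:7]1`

`[CH:1]#[N+:5][CH2-:7].FC(F)C[C:8]#[CH:2]>>FC(F)C[C:8]1=[CH:2][CH:1]=[N:5][CH2:7]1`

Read from left to right, both reactions drawn here are of one class: each is a 1,3-dipolar cycloaddition of a nitrile ylide to an alkyne.

Same in both reactions, noted once: the alkyne partner. It is a terminal alkyne, with C2 as the end carbon carrying its hydrogen and C8 as the inner carbon carrying a methylene that leads on to a difluoromethyl group. C2-C8 is drawn as a triple bond here. The ylide skeleton is shared as well: the chain C1, N5, C7, with C1 triply bonded to N5 and N5 singly bonded to the methylene end C7. As drawn, N5 has the positive formal charge and C7 the negative one.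

In the phenyl member and the hydrogen member alike, two bonds form: C1-C2 and C7-C8. No bond breaks outright. C2-C8 is a double bond in the drawn product, and so is the carbon-nitrogen link between C1 and N5.

Each product is a five-membered ring with one nitrogen and no formal charges. Going round it: C1, N5, C7, C8, C2, back to C1.

The one change sits on C1. The phenyl member has a phenyl ring there; the hydrogen member has a hydrogen atom. C1 is itself a reacting atom, the one that gains the new bond to C2. The group stays on C1 in the product, and the difluorinated side chain stays on C8.

A gap is called only where it is larger than 1.0 kcal/mol; the level B3LYP-D3(BJ)/def2-SVP and the gas phase apply to every barrier here; both kinds of energy rest on the geometries computed at B3LYP-D3(BJ)/def2-SVP, and the harmonic frequencies are computed there too; the two barriers have the same kind of zero: the separated molecules; the free energies are for 298.15 K, each molecule taken as an ideal gas at 1 atm; from two separated molecules a barrier in free energy also counts the free motion that is lost when the two move as one at the saddle point, which the electronic energy leaves out.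

The phenyl member's barrier stands at 5.2 kcal/mol and the hydrogen member's at 6.6 kcal/mol in electronic energy, a gap of 1.4 kcal/mol with the phenyl member as the lower.

The barriers in free energy are 17.0 kcal/mol for the phenyl member and 18.7 kcal/mol for the hydrogen member: the phenyl member has the lower barrier, by 1.7 kcal/mol.

The change from electronic energy to free energy moves the phenyl member's barrier by +11.8 kcal/mol and the hydrogen member's by +12.1 kcal/mol; the hydrogen member's barrier less the phenyl member's makes a gap of +1.4 kcal/mol before the change and of +1.7 kcal/mol after, a move of 0.3 kcal/mol.

With 164 pairs of 191 reactions of this class counted, the median size of a barrier's move is 12.4 kcal/mol, that of a gap's move 0.5 kcal/mol; 1.1 kcal/mol or less is the move of eight gaps in ten; among the 113 pairs with a called gap in electronic energy the order is the same in free energy for 100, the other way round for 1 and too close to call for 12; this pair is one of those counted.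

Where a further pair of the class comes in, carry the gap over from electronic energy to free energy unchanged and allow 1.1 kcal/mol, which covers eight cases of ten; against a gap's 0.5 kcal/mol, a barrier's own median move is 12.4 kcal/mol: twice as much or more; these numbers are on the change of the kind of energy alone, not on how true the harmonic treatment is.

Here the gap moves by 0.3 kcal/mol, which is within the allowance of 1.1 kcal/mol; the phenyl member has the lower barrier in electronic energy and in free energy alike: the order holds.

How often such an estimate holds was counted on some computed cases of the class; for further cases it may hold less often.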